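The forecaster could see the structures, the bonds that change, the level and the medium; it could see no number of the calculation.

The step as drawn is `C[C:2](C)=[N+:5]=[N-:6].CCC[C:8](C)=[CH2:1]>>CCC[C@:8]1(C)[N:6]=[N:5][C:2](C)(C)[CH2:1]1`. As drawn, from left to right, this step is a 1,3-dipolar cycloaddition of a diazo compound to an alkene. Partner A is `C[C:2](C)=[N+:5]=[N-:6]`, which bears C2, N5 and N6, and partner B is `[CH2:1]=[C:8](C)CCC`, which bears C1 and C8. Two bonds form, C2-C1 and N6-C8, while C2-N5 and C1-C8 each drop to a single bond. C2 carries two methyl groups, C8 carries a methyl and a propyl group, and C1 is a methylene end. The drawn product holds a five-membered ring with a nitrogen-nitrogen double bond.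

What should the two forming bonds look like at the transition state? The forecaster reasoned that C2 would be the stronger bond-forming end of partner A. It reasoned that the unsubstituted C1 would be the easier end to reach. It expected C2-C1 to be the shorter of the two forming bonds. N6-C8 should stay long, because the nitrogen end should be the weaker attacker and C8 would become a quaternary centre.

Where on the path should the transition state lie? The forecaster concluded that both distances would stay far from their final values, so the transition state should be early.

How high should the barrier be? The forecaster reasoned that partner A would be fairly reactive but that partner B would be unactivated. It expected the new quaternary centre to add to the cost. It expected the remaining loss of entropy to add to the electronic barrier as well. The forecaster inferred one figure for the barrier from these points.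

Now the geometry of the saddle point. The optimised structure shows C2-C1 measuring 2.26 Å at the transition state. The forecast of 2.20 Å for C2-C1 came out 0.06 Å too short, which counts as a hit. The second forming bond comes in with N6-C8 measuring 2.31 Å. On the nitrogen side, the forecast of 2.55 Å for N6-C8 came out 0.24 Å too long. For comparison, the ring closes with C2-C1 measuring 1.55 Å at the product end of the path and N6-C8 measuring 1.50 Å.

How far have the bonds come by then? The bond orders are of Wiberg's kind, in the IAO basis and the charges are IAO charges, at B3LYP-D3(BJ)/def2-SVP. At the saddle point the forming bonds carry a bond order of 0.33 for C2-C1 at the transition state and a bond order of 0.26 for N6-C8. The two drawn double bonds stand at a bond order of 1.26 for C2-N5 and a bond order of 1.58 for C1-C8. C2-C1 stands at 33% of its change in bond order, and N6-C8 stands at 28% of its change in bond order. On average the two forming bonds stand at 30% of their change in bond order, with a synchronicity of 0.91 at the transition state. As for the position of the saddle point on the path, the blind forecast that the transition state would be early holds: the transition state is early.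

What passes between the partners on the way there? Partner A has given up 0.07 e of charge at the transition state, and partner B has taken up 0.07 e of charge at the transition state. The frontier levels of the separate partners give a gap of 5.9 eV from the HOMO of partner A to the LUMO of partner B at B3LYP-D3(BJ)/def2-SVP and a gap of 5.7 eV from the HOMO of partner B to the LUMO of partner A at B3LYP-D3(BJ)/def2-SVP.

That leaves the energy. What follows is free energy (harmonic, 1 atm) at ωB97M-V/def2-TZVP on geometries from B3LYP-D3(BJ)/def2-SVP in the gas phase, with each barrier counted from the complex of the two partners, wherever nothing else is named. The path has a single stage, and it closes with a reaction energy of -31.4 kcal/mol between the minima at the two ends of the path, in free energy (harmonic, 1 atm) at ωB97M-V/def2-TZVP//B3LYP-D3(BJ)/def2-SVP in the gas phase.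

What does the climb consist of? The price on one side is 17.7 kcal/mol of electronic energy to distort partner A into its transition-state shape at B3LYP-D3(BJ)/def2-SVP in the gas phase. On the other side stands 7.0 kcal/mol of electronic energy to distort partner B into its transition-state shape at B3LYP-D3(BJ)/def2-SVP in the gas phase. Their contact at the saddle point brings an electronic interaction energy of -14.4 kcal/mol between the two distorted partners at the transition state at B3LYP-D3(BJ)/def2-SVP in the gas phase. The climb appears in one form as a barrier of 10.4 kcal/mol above the separated molecules, in electronic energy at B3LYP-D3(BJ)/def2-SVP in the gas phase. The figure for the step itself is a barrier of 21.4 kcal/mol above the complex of the two partners, in free energy (harmonic, 1 atm) at ωB97M-V/def2-TZVP//B3LYP-D3(BJ)/def2-SVP in the gas phase. The blind forecast of 23.0 kcal/mol for the barrier in free energy (harmonic, 1 atm) above the complex of the two partners at ωB97M-V/def2-TZVP//B3LYP-D3(BJ)/def2-SVP in the gas phase came out 1.6 kcal/mol too high, which counts as a hit.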